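`C[N+:3]([C-:8](Oc1ccccc1)[CH:2]=[CH2:7])=[CH2:9]>>C[N:3]1[C:8](Oc2ccccc2)=[CH:2][CH2:7][CH2:9]1`

`C[N+:3]([C-:8](c1ccccc1F)[CH:2]=[CH2:7])=[CH2:9]>>C[N:3]1[C:8](c2ccccc2F)=[CH:2][CH2:7][CH2:9]1`

The pair shown is made of two reactions of a single class: from left to right as drawn, a 1,5-electrocyclisation of a C-vinyl azomethine ylide each time.

The phenoxy member and the 2-fluorophenyl member share one reacting frame. On the left-hand side of each stands an open chain: C9 is a methylene end, double-bonded to N3; N3 is singly bonded to C8; C8 is singly bonded to C2; and C2 is double-bonded to the methylene end C7. N3 carries a positive formal charge and C8 a negative one. On the right-hand side of each stands a neutral molecule built on a five-membered ring that holds one nitrogen. The right-hand side has one bond that the left-hand side lacks: C9-C7, which closes the ring. No bond is lost outright. N3-C9 drops to a single bond, C2-C7 drops to a single bond, and C8-C2 rises to a double bond. Both formal charges are gone. The one group that changes is the substituent on C8. In the phenoxy member it is a phenyl ring bound through oxygen; in the 2-fluorophenyl member it is a benzene ring bound directly through carbon, with fluorine on the ring carbon next to that attachment. On each side of both reactions the group sits on C8, an end of C8-C2, and on the right-hand side C8 is a ring atom next to N3.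

Two reaction energies within 1.0 kcal/mol of each other are too close to call; otherwise the more negative one is named as the lower; what is compared throughout is the electronic reaction energy at B3LYP-D3(BJ)/def2-SVP; for both members the reaction energy is taken between the reactant and the product, each at its lowest located minimum, right-hand side less left-hand side; the structures of reactants and products were optimised once, in the gas phase, and both media use them.

The phenoxy member's reaction energy in the gas phase amounts to -37.8 kcal/mol, the 2-fluorophenyl member's to -36.6 kcal/mol: the phenoxy member is lower in reaction energy by 1.2 kcal/mol.

In a conductor-like polarizable continuum model of acetonitrile, -34.5 kcal/mol is computed as the reaction energy of the phenoxy member, -35.7 kcal/mol as that of the 2-fluorophenyl member: the 2-fluorophenyl member is lower in reaction energy by 1.2 kcal/mol.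

On paper, the 2-fluorophenyl member's reaction forwards and the phenoxy member's backwards add up to an exchange, whose energy is the 2-fluorophenyl member's reaction energy less the phenoxy member's.

Putting the conductor-like model of acetonitrile in place of the gas phase shifts the phenoxy member's reaction energy by +3.3 kcal/mol and the 2-fluorophenyl member's by +0.9 kcal/mol; the difference was +1.2 kcal/mol and becomes -1.2 kcal/mol: a change of 2.4 kcal/mol.

For this class the count runs over 122 pairs, which draw on 78 reactions: a pair's difference changes by a median of 0.7 kcal/mol, against 1.8 kcal/mol for a reaction energy alone, both as sizes; in eight pairs out of ten the change is 1.5 kcal/mol or less; 107 pairs can be ranked in the gas phase, and in the conductor-like model of acetonitrile the ranking is unchanged in 93, reversed in 1 and lost, as too close, in 13; this pair is part of that count.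

On a further pair from this class, the difference in the conductor-like model of acetonitrile can be put equal to the one in the gas phase, a rule that is off by 1.5 kcal/mol or less eight times out of ten; in 93 of the 107 ranked pairs the lower member stays the same; for a single reaction energy the median shift is 1.8 kcal/mol, two times the difference's 0.7 kcal/mol or more; the counts compare one setting with the other and give no verdict on the continuum model.

This pair's own difference changes by 2.4 kcal/mol between the two settings, outside the rule's 1.5 kcal/mol; in the gas phase the lower reaction energy belongs to the phenoxy member, in the conductor-like model of acetonitrile to the 2-fluorophenyl member.

How often such an estimate holds was counted on some computed cases of the class; for further cases it may hold less often.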